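Bonds to account for in `c1(-c2c(OC)c(OC)ccc2)c([c:7]([O-:1])nc(n1)N)Br.C[CH2:6][Br:4]>>c1cc(-c2c([c:7](nc(N)n2)[O:1][CH2:6]C)Br)c(c(c1)OC)OC.[Br-:4]`: O1-C6 has to form and C6-Br4 has to break. The step is a substitution of halide by an aryloxide.

Now the neighbours. O1 carries the formal negative charge and sits on C7, a ring carbon. C7 has a ring nitrogen on one side and the bromine-bearing ring carbon on the other. That ring bromine stays put as drawn; the one that leaves is Br4. C6 is a methylene carrying a methyl group and Br4, and it trades Br4 for O1.

Open questions for these notes: how far apart are O1, C6 and Br4 at the saddle? How straight is the line O1-C6-Br4? How far has each bond changed? Which partner gives electrons? How high is the climb?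

For reference, the bromoethane has a C6-Br4 length of 1.98 Å at the path's reactant end. The new bond has its own reference in an O1-C6 distance of 1.47 Å in the path's last minimum. The saddle point itself has lengths of 2.03 Å for O1-C6 and 2.49 Å for C6-Br4 in the transition state, with an angle O1-C6-Br4 of 164° at the saddle.

For how far each bond has changed, bond orders (Wiberg) and charges come from GFN2-xTB. The two bonds at C6 come out as O1-C6 with a bond order of 0.31 in the transition structure and C6-Br4 with a bond order of 0.52. Worth a note for later: C7-O1 is drawn single on both sides. The computed saddle point has C7-O1 with a bond order of 1.43.

Which partner gives electrons? Here the substrate has given up charge at the transition state, and the bromoethane has taken up charge at the saddle point.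

That leaves the climb. For the energy, values are gas-phase electronic energy, counted from the complex of both partners, unless said otherwise. Behind the coordinates and energies stands OrbMol v2, a neural network potential. The calculation yields a 16.8 kcal/mol barrier. The barrier is that of a single starting conformer. The potential mimics ωB97M-V in def2-TZVPD.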